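As drawn, both reactants carry the same five-membered ring of four carbons and one sulfur, shown for the 3-cyanophenyl member as `C[C:5]1=[C:8](c2cccc(C#N)c2)[CH2:9]S[CH2:4]1`. A methyl group stands on C5 and an aryl group on C8, and the ring double bond joins these two carbons. Sulfur links the two methylene carbons, C4 and C9. The reaction as drawn is `C[C:5]1=[C:8](c2cccc(C#N)c2)[CH2:9]S[CH2:4]1>>C[c:5]1[c:8](-c2cccc(C#N)c2)[cH:9]s[cH:4]1.[H][H]`. One hydrogen leaves from each methylene carbon: C4-H4 breaks, H9-C9 breaks, and H9-H4 forms. The ring ends up as a thiophene, where C8-C5 drops to a single bond and both C9-C8 and C5-C4 gain double-bond character.

The second member, `C[C:5]1=[C:8](c2ccccc2Cl)[CH2:9]S[CH2:4]1`, has a 2-chlorophenyl group on C8 in place of the 3-cyanophenyl group. C8 stands next to C9, an atom that loses a hydrogen. Neither substituent stands on a reacting atom: the chlorine sits on an ortho carbon of the benzene ring and the cyano group on a meta carbon.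

From the structures alone, the forecaster reasoned that the meta cyano group should reach the reacting ring by an inductive pull alone. It expected a weak effect on the barrier from that pull. The forecaster thought the ortho chlorine would twist the benzene ring in the reactant and the transition state alike, and that this twist would largely cancel. The forecaster concluded that the two barriers should come out about the same, with a small residual gap.

What follows is electronic energy at ωB97M-V/def2-TZVP on geometries from B3LYP-D3(BJ)/def2-SVP in the gas phase, with each barrier counted from the reactant at its lowest located minimum, wherever nothing else is named. On the two barriers themselves, the blind forecast that the two barriers would come out about the same does not hold: the barrier in electronic energy above the reactant at its lowest located minimum at ωB97M-V/def2-TZVP//B3LYP-D3(BJ)/def2-SVP in the gas phase for the 3-cyanophenyl member, 62.8 kcal/mol, is lower than that for the 2-chlorophenyl member, 64.4 kcal/mol. The blind forecast of 0.5 kcal/mol for the gap between the two barriers in electronic energy above the reactant at its lowest located minimum at ωB97M-V/def2-TZVP//B3LYP-D3(BJ)/def2-SVP in the gas phase came out 1.1 kcal/mol too small. The barrier in electronic energy above the reactant at its lowest located minimum at ωB97M-V/def2-TZVP//B3LYP-D3(BJ)/def2-SVP in the gas phase of the 2-chlorophenyl member lies 1.6 kcal/mol above that of the 3-cyanophenyl member.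

Now the transition state of each member. The charges are IAO charges and the bond orders are of Wiberg's kind, in the IAO basis, at B3LYP-D3(BJ)/def2-SVP. H9-C9 sits at the carbon beside the one bearing the changed group, and C4-H4 sits across the sulfur from it. How do these two breaking bonds compare in each member? At the transition state of the 3-cyanophenyl member, C4-H4 and H9-C9 are about equally far along, and C4-H4 and H9-C9 are about equally far along at the transition state of the 2-chlorophenyl member. On the path as a whole, the transition state is central in both members. Bond by bond and atom by atom, the two members are about the same in the share of its change in bond order that H9-H4 has made, the share of its change in bond order that H9-C9 has made, the share of its change in bond order that C4-H4 has made, the charge on H9, the charge on C9, the charge on C4 and the charge on H4, all at the transition state.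

The step ends with the thiophenes `Cc1cscc1-c1cccc(C#N)c1` and `Cc1cscc1-c1ccccc1Cl`, each beside a molecule of dihydrogen. For the two sides of the reaction, the reaction energy in electronic energy between the separate, relaxed molecules of the two sides at ωB97M-V/def2-TZVP//B3LYP-D3(BJ)/def2-SVP in the gas phase for the 3-cyanophenyl member, 16.4 kcal/mol, and that for the 2-chlorophenyl member, 17.0 kcal/mol, are about the same. For the second pair of barriers, the barrier in electronic energy above the reactant at its lowest located minimum at B3LYP-D3(BJ)/def2-SVP in the gas phase for the 3-cyanophenyl member, 59.3 kcal/mol, is lower than that for the 2-chlorophenyl member, 60.7 kcal/mol.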